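How far along its path does the saddle point of this step lie, and where does it stand among the steps of its class? In the imine `CC(C)(C)/[CH:1]=[N:2]/C`, C1 carries a tert-butyl group and one hydrogen, and N2 carries a methyl group; C1 and N2 are joined by a double bond. The carbon end of that bond thus sits next to a quaternary carbon bearing three methyl groups, and the nitrogen end bears one methyl group and no hydrogen. In the amine borane `[BH3-:4][NH3+:5]`, B4 carries three hydrogens, among them H4, and N5 carries three hydrogens, among them H5. B4 and N5 are joined directly to each other, boron with a formal negative charge and nitrogen with a formal positive charge. No carbon group sits on B4 or N5. The reaction as drawn is `[BH3-:4][NH3+:5].CC(C)(C)/[CH:1]=[N:2]/C>>[BH2:4][NH2:5].CC(C)(C)[CH2:1][NH:2]C`. The step drawn here, read from left to right, is a transfer of two hydrogens from an amine borane to an imine.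

Reading the two sides against each other gives the bonds that change. Two bonds form: H5-N2 and H4-C1. Two bonds break: H5-N5 and B4-H4. H4 thus leaves B4 and ends on C1, and H5 leaves N5 and ends on N2. C1-N2 drops to a single bond. On the right, the imine has become the amine `C[NH:2][CH2:1]C(C)(C)C`: C1 carries the tert-butyl group and two hydrogens, the former H4 and the one it already bore, and N2 carries the methyl group and the former H5. The amine borane has become `[BH2:4][NH2:5]`: B4 and N5 are still joined, each carries two hydrogens, and the formal charges are gone from the drawing. The link between B4 and N5 is drawn as a single line on both sides. The tert-butyl group and the methyl group take no part in the change as drawn: none of their bonds forms or breaks. The four bonds that form and break, H5-N2, H4-C1, H5-N5 and B4-H4, all run to H4 or H5.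

A bond's progress is the share made of its change in Wiberg bond order from end to end of the path; the energies, electronic, in the gas phase, at B3LYP-D3(BJ)/def2-SVP, count from the complex of the two partners. The barrier comes to 18.6 kcal/mol, the reaction energy to -17.7 kcal/mol. The saddle point in numbers: H5-N2 1.32 Å (bond order 0.41), H4-C1 1.58 Å (bond order 0.29), H5-N5 1.26 Å (bond order 0.49) and B4-H4 1.34 Å (bond order 0.64). 36%: so far, on the mean, the four forming and breaking bonds have come at the saddle point; over 36 steps of the class, computed alike, the median is 38%, and the middle eight tenths run from 36% to 41%: this step lies at the lower edge of that span. Up to a reaction energy of -19.1 kcal/mol, their median, these steps make up the more downhill half, with saddle points at a median of 38%; the other half at 38%: in this class the two halves do not part clearly; this step is of the less downhill half. Three classes, computed alike and ordered by their median reaction energies, each with that median and, behind it, the median of how far the bonds have come at its saddle points: a 1,3-dipolar cycloaddition of a nitrile oxide to an alkene, 1,461 steps: -34.6 kcal/mol, 26%; this step's class, 36 steps: -19.1 kcal/mol, 38%; a loss of carbon monoxide from a pyrrole-2,3-dione to an imidoylketene, 49 steps: +39.7 kcal/mol, 75%. At the more reliable ωB97M-V/def2-TZVP the median reaction energy for the 1,3-dipolar cycloaddition of a nitrile oxide to an alkene would be about -45 kcal/mol in place of -34.6 kcal/mol. At ωB97M-V/def2-TZVP the median reaction energy for the loss of carbon monoxide from a pyrrole-2,3-dione to an imidoylketene would be about +31 kcal/mol in place of +39.7 kcal/mol.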